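`CO[C@H:4]1[C:2](=O)[CH:5]=[C:3]1c1ccc(C#N)cc1>>CO/[CH:4]=[C:3](/c1ccc(C#N)cc1)[CH:5]=[C:2]=O`

`CO[C@@H:4]1[C:2](=O)[CH:5]=[C:3]1O[Si](C)(C)C>>CO/[CH:4]=[C:3](/O[Si](C)(C)C)[CH:5]=[C:2]=O`

The two reactions shown share their class: either one, taken from left to right as drawn, is an electrocyclic ring opening of a cyclobutenone to a vinylketene.

Both reactions start from the same frame: the left-hand side of the 4-cyanophenyl member and of the trimethylsiloxy member alike is a four-membered carbon ring bearing a ketone and a methoxy group. Around that ring, the carbonyl carbon C2 is bonded to C4 and to C5, C5 is joined to C3 by the ring double bond, and C3 is bonded to C4, the atom with the methoxy group and a hydrogen. The right-hand side of each member is an open chain with the atom sequence C4, C3, C5, C2, ending in the ketene oxygen on C2. The C2-C4 bond breaks, and the four-membered ring is gone. C5-C3 drops to a single bond. C3-C4 rises to a double bond, and so does C2-C5, which gives C2 two double bonds, one to C5 and one to its oxygen.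

The one group changed from member to member stands on C3, on both sides of each reaction, and C3 is an atom whose bonds change. C3 is an end of C3-C4 and of C5-C3. The bond that breaks, C2-C4, lies one atom off: C4 is a neighbour of C3, and C2 is not. In the 4-cyanophenyl member a carbon of a benzene ring is bonded to C3, and the cyano group lies further off, at the para position of that ring. In the trimethylsiloxy member an oxygen is bonded to C3, and the silicon with its three methyl groups lies one atom beyond it.

A reaction energy is, for both members, the difference between the reactant and the product, each at its lowest located minimum, left-hand side subtracted from right-hand side; a difference of 1.0 kcal/mol or less is too close to call; above that, the lower reaction energy is the more negative or less positive one; neither the kind of energy nor the medium changes: each number is an electronic reaction energy in the gas phase; the four numbers rest on the structures optimised at B3LYP-D3(BJ)/def2-SVP.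

At M06-2X/def2-TZVP the 4-cyanophenyl member shows a reaction energy of -5.1 kcal/mol, the trimethylsiloxy member one of 2.8 kcal/mol: a difference of 7.9 kcal/mol, and the 4-cyanophenyl member lies lower.

At ωB97M-V/def2-TZVP, -2.8 kcal/mol is computed as the reaction energy of the 4-cyanophenyl member, 5.5 kcal/mol as that of the trimethylsiloxy member: the 4-cyanophenyl member is lower in reaction energy by 8.3 kcal/mol.

The difference, the trimethylsiloxy member's reaction energy less the 4-cyanophenyl member's, is what a formal exchange would cost or give: the trimethylsiloxy member's reaction forwards together with the 4-cyanophenyl member's backwards.

Putting ωB97M-V/def2-TZVP in place of M06-2X/def2-TZVP shifts the 4-cyanophenyl member's reaction energy by +2.3 kcal/mol and the trimethylsiloxy member's by +2.7 kcal/mol: the difference goes from +7.9 kcal/mol to +8.3 kcal/mol, a change of 0.4 kcal/mol.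

From 307 reactions of this class 350 pairs were formed and counted: the median shift of a reaction energy is 2.4 kcal/mol in size, the median change of a difference 0.3 kcal/mol; eight in ten differences change by 0.6 kcal/mol or less; for the 247 pairs that can be ranked at M06-2X/def2-TZVP, the ranking at ωB97M-V/def2-TZVP is the same in 229, reversed in none and too close to call in 18; that count includes this pair.

On a further pair from this class, the difference at M06-2X/def2-TZVP serves as the estimate at ωB97M-V/def2-TZVP, to within 0.6 kcal/mol eight times out of ten; of the 247 ranked pairs the ranking survives in 229; single reaction energies are shifted at least twice as much, 2.4 kcal/mol against 0.3 kcal/mol in the median; what is measured is the change of level, not the error of either level.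

Carried over unchanged, this pair's difference would be off by 0.4 kcal/mol, within the 0.6 kcal/mol allowed; the ranking is the same both times: the 4-cyanophenyl member lies lower at M06-2X/def2-TZVP and at ωB97M-V/def2-TZVP.

How often such an estimate holds was counted on some computed cases of the class; for further cases it may hold less often.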